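Look first at what sits on the reacting atoms. In `C[CH:6]=[N+:5]=[N-:7]` the carbon C6 carries a methyl group and is joined to N5, which is joined to the terminal N7. In `CC/[CH:1]=[CH:3]/C=O` C1 bears an ethyl group and C3 bears the aldehyde group. What has to happen? C6-C1 forms and N7-C3 forms, so a ring closes, and the product `CC[C@H:1]1[C@H:6](C)[N:5]=[N:7][C@@H:3]1C=O` holds a ring of five atoms.

How high would you place the climb with nothing but these drawings? The forecaster reasoned that the aldehyde group would make the alkene a better acceptor. It thought the methyl group on the diazo carbon would make the dipole a better donor. The alkyl groups on both partners were expected to add some cost at the forming bonds. For the reaction energy, the forecaster argued that two new sigma bonds should outweigh the pi bonds given up. It expected the ring and the lost conjugation with the aldehyde to take some of this back.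

Now you need an energy, and a convention with it: what follows is electronic energy at ωB97M-V/def2-TZVP on geometries from B3LYP-D3(BJ)/def2-SVP in the gas phase wherever nothing else is named, with each barrier counted from the separated molecules. The saddle point, with the aldehyde group s-cis to the reacting double bond beside it and with the reacting atoms in a ring of five, stands at a 7.7 kcal/mol barrier in electronic energy above the separated molecules at ωB97M-V/def2-TZVP//B3LYP-D3(BJ)/def2-SVP in the gas phase. On that height, the blind forecast of 14.0 kcal/mol for the barrier in electronic energy above the separated molecules at ωB97M-V/def2-TZVP//B3LYP-D3(BJ)/def2-SVP in the gas phase came out 6.3 kcal/mol too high. Across the whole step the calculation finds a reaction energy in electronic energy between the separate, relaxed molecules of the two sides at ωB97M-V/def2-TZVP//B3LYP-D3(BJ)/def2-SVP in the gas phase that comes to -36.9 kcal/mol. The blind forecast of -38.0 kcal/mol for the reaction energy in electronic energy between the separate, relaxed molecules of the two sides at ωB97M-V/def2-TZVP//B3LYP-D3(BJ)/def2-SVP in the gas phase came out 1.1 kcal/mol too low, which counts as a hit.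

Is that the only barrier you can quote for this saddle point? Change the kind of energy, one rung at a time. With vibrations at their lowest level included you get a 9.6 kcal/mol barrier in electronic energy with zero-point energy above the separated molecules at ωB97M-V/def2-TZVP//B3LYP-D3(BJ)/def2-SVP in the gas phase. The next rung is an 8.7 kcal/mol barrier in enthalpy above the separated molecules at ωB97M-V/def2-TZVP//B3LYP-D3(BJ)/def2-SVP in the gas phase. The free energy of activation is the free energy of the transition state minus that of the chosen starting point, thermal and entropic terms included. In the harmonic treatment this is a 22.7 kcal/mol barrier in free energy (harmonic, 1 atm) above the separated molecules at ωB97M-V/def2-TZVP//B3LYP-D3(BJ)/def2-SVP in the gas phase. Treat the low modes differently and you read a 22.9 kcal/mol barrier in free energy (low modes after Grimme, 1 atm) above the separated molecules at ωB97M-V/def2-TZVP//B3LYP-D3(BJ)/def2-SVP in the gas phase. Change the standard state as well, and the value is a 21.1 kcal/mol barrier in free energy (low modes after Grimme, 1 M) above the separated molecules at ωB97M-V/def2-TZVP//B3LYP-D3(BJ)/def2-SVP in the gas phase.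

And from where do you count? The two partners form a complex, and from it the same saddle point is a 10.9 kcal/mol barrier in electronic energy above the complex of the two partners at ωB97M-V/def2-TZVP//B3LYP-D3(BJ)/def2-SVP in the gas phase. In free energy from that zero you have a 13.6 kcal/mol barrier in free energy (low modes after Grimme, 1 atm) above the complex of the two partners at ωB97M-V/def2-TZVP//B3LYP-D3(BJ)/def2-SVP in the gas phase. As for the distance between the two zeros, counted from the complex of the two partners the barrier in electronic energy at B3LYP-D3(BJ)/def2-SVP in the gas phase is 5.6 kcal/mol higher than counted from the separated molecules. One caution: in a basis of this size each partner borrows the other's basis functions once the two are close, which lowers the complex and the transition state by a few kcal/mol against the separated molecules (basis-set superposition).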